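`COC[C:3]1=[CH:8][S:1][C:4](C)(C)[CH:5]=[CH:7]1`

Two methyl groups on C4 and a methoxymethyl group on C3 are the substituents at the reacting atoms of `COC[C:3]1=[CH:8][S:1][C:4](C)(C)[CH:5]=[CH:7]1>>COC/[C:3]([CH:8]=[S:1])=[CH:7]/[CH:5]=[C:4](C)C`. The step drawn here, read from left to right, is a six-electron ring opening of a 2H-thiopyran, in which the bond from sulfur to the saturated ring carbon breaks, to an open-chain thiocarbonyl compound with a cis middle double bond. The reactant `COC[C:3]1=[CH:8][S:1][C:4](C)(C)[CH:5]=[CH:7]1` is a six-membered ring running S1, C8, C3, C7, C5, C4. Its two double bonds, C3-C8 and C5-C7, are joined through the single bond C7-C3. C8, C7 and C5 each carry one hydrogen, and S1 is bonded to its two ring neighbours, C8 and C4. When S1-C4 breaks, the ring opens. S1-C8 rises to a double bond and C3-C8 drops to a single bond. C7-C3 rises to a double bond and C5-C7 drops to a single bond. C4-C5 rises to a double bond. In the product `COC/[C:3]([CH:8]=[S:1])=[CH:7]/[CH:5]=[C:4](C)C`, S1 is a terminal sulfur on the thioaldehyde carbon C8, which is attached to C3, and C4 is a chain end that bears its two methyl groups on a new double bond. Counted from the reactant at its lowest located minimum: electronic energies, gas phase, geometries from B3LYP-D3(BJ)/def2-SVP throughout. This step's barrier reads 23.8 kcal/mol at B3LYP-D3(BJ)/def2-SVP and 24.3 kcal/mol at B3LYP-D3(BJ)/def2-TZVP, a move by +0.5 kcal/mol. Computed alike, 290 steps of its class show a median move of +0.3 kcal/mol; the middle eight tenths reach from +0.1 kcal/mol to +0.7 kcal/mol: this step lies inside that span. At +0.3 kcal/mol the class's median move adds little, so the allowance matters most; the B3LYP-D3(BJ)/def2-TZVP barrier of a next step computed alike is estimated from its B3LYP-D3(BJ)/def2-SVP barrier by adding the class's median, and 0.4 kcal/mol is the allowance: eight of ten or more of the counted steps lay inside. This step's own barriers, 23.8 kcal/mol at B3LYP-D3(BJ)/def2-SVP and 24.3 kcal/mol at B3LYP-D3(BJ)/def2-TZVP, differ by 0.5 kcal/mol; the sum with the median, 24.1 kcal/mol, is 0.2 kcal/mol off, within the allowance. The 290 steps counted include this step. This step's barrier is better taken from ωB97M-V/def2-TZVP, which on the same geometries gives 32.1 kcal/mol.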